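`C[c:7]1[n:4][n:6][n:5](-c2cccc(-c3ccccc3Cl)c2)[n:1]1`

A methyl group sits on C7 and a substituted phenyl ring on N5 in the reaction as drawn: `C[c:7]1[n:4][n:6][n:5](-c2cccc(-c3ccccc3Cl)c2)[n:1]1>>C[C:7]#[N+:1][N-:5]c1cccc(-c2ccccc2Cl)c1.[N:4]#[N:6]`. The step drawn here, read from left to right, is a loss of dinitrogen from a 2-substituted tetrazole to a nitrile imine.

What is the reactant? It is a five-membered ring of one carbon and four nitrogens, joined in the order C7, N4, N6, N5, N1 and back to C7. N1 therefore stands between C7 and N5, and N4 and N6 are the neighbouring pair on the opposite side of the ring. The reactant carries no formal charge.

What is the group on N5? Its phenyl ring bears a second phenyl ring at the meta position, counted from the carbon attached to N5. That second ring has a chlorine atom on the carbon next to the link between the two rings.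

Which bonds break? Two do: C7-N4 and N5-N6. These are the two ring bonds that tie the pair N4 and N6 to the rest of the ring, so the ring opens and that pair leaves as one molecule.

What are the products? One is dinitrogen, with N4 and N6 joined by a triple bond. The other is an open chain running C7, N1, N5. C7-N1 is drawn as a triple bond in it, N1 bears a formal positive charge and N5 a formal negative charge.

The geometries are those optimised in the gas phase, and a solvent model enters by single-point energies on them; the level is B3LYP-D3(BJ)/def2-SVP throughout, and the kind of energy is electronic; each barrier stands above the reactant at its lowest located minimum. From the gas phase to a conductor-like polarizable continuum model of acetonitrile this step's barrier goes from 39.0 kcal/mol to 40.0 kcal/mol: a change of +1.0 kcal/mol. Taking the 274 counted steps of the class together, eight of ten shifts lie from +1.0 kcal/mol to +3.6 kcal/mol, around a median of +3.0 kcal/mol; this step is one of the counted; it lies at the lower edge of that span. For a further step that belongs to this class, the barrier in the gas phase plus 3.0 kcal/mol serves as the estimate of the one in the conductor-like model of acetonitrile; that estimate has a margin of 2.0 kcal/mol, the farthest that the span runs from its median; no error of a continuum model is in that margin, only the spread of the shift; more than half of the median shift is margin here (2.0 kcal/mol of 3.0 kcal/mol): the direction carries to a further step, the size much less so. Carried out on this step, the rule gives 39.0 kcal/mol plus 3.0 kcal/mol, that is 42.0 kcal/mol, while the conductor-like model of acetonitrile gives 40.0 kcal/mol, and that leaves 2.0 kcal/mol, inside the margin; the barrier in the gas phase, left as it is, lies 1.0 kcal/mol from the value computed in the conductor-like model of acetonitrile: nearer than the rule's estimate.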